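Bonds first, for `O=C(C(F)(F)F)[C:7]1=[C:8](Cl)[C@@H:9]2CC[C@H:4]1[C:5]2=[O:2]>>[O+:2]#[C-:5].O=C(C(F)(F)F)[C:7]1=[CH:4]CC[CH:9]=[C:8]1Cl`: C9-C5 and C4-C5 break, and no new bond is drawn between atoms that were apart. C9-C8 rises to a double bond, C7-C4 rises to a double bond, and C8-C7 drops to a single bond. C5-O2 goes from the double bond of the ketone to the triple bond of `[C-]#[O+]`.

The step drawn here, read from left to right, is a cheletropic loss of carbon monoxide from a cyclic ketone to a diene.

Apart from the carbonyl bridge, the starting ketone holds a six-membered ring, and that ring carries on in `O=C([C:7]1=[CH:4]CC[CH:9]=[C:8]1Cl)C(F)(F)F`. The trifluoroacetyl group stands on C7, the chlorine on C8, and neither moves.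

What I want pinned down here is one thing: how high is the saddle point of this step? Which number do I mean when I say "the barrier"? How far does that number move with the kind of energy, with the level of theory, with the medium?

Default for these notes: energies are given in electronic energy at ωB97M-V/def2-TZVP//B3LYP-D3(BJ)/def2-SVP in the gas phase, unless something else is named, and a barrier is counted from the reactant at its lowest located minimum. For the height of the saddle point, the calculation gives a barrier of 38.0 kcal/mol in electronic energy above the reactant at its lowest located minimum at ωB97M-V/def2-TZVP//B3LYP-D3(BJ)/def2-SVP in the gas phase.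

Now up the ladder of energies. The first rung carries a barrier of 35.3 kcal/mol in electronic energy with zero-point energy above the reactant at its lowest located minimum at ωB97M-V/def2-TZVP//B3LYP-D3(BJ)/def2-SVP in the gas phase. The next rung stands at a barrier of 35.8 kcal/mol in enthalpy above the reactant at its lowest located minimum at ωB97M-V/def2-TZVP//B3LYP-D3(BJ)/def2-SVP in the gas phase. Then comes a barrier of 34.4 kcal/mol in free energy (harmonic, 1 atm) above the reactant at its lowest located minimum at ωB97M-V/def2-TZVP//B3LYP-D3(BJ)/def2-SVP in the gas phase. Swapping the treatment of the low modes gives a barrier of 34.7 kcal/mol in free energy (low modes after Grimme, 1 atm) above the reactant at its lowest located minimum at ωB97M-V/def2-TZVP//B3LYP-D3(BJ)/def2-SVP in the gas phase. The standard state of a free energy for a dissolved species is the reference concentration to which every species is referred, in place of the reference pressure of a gas. On that reference the step shows a barrier of 34.4 kcal/mol in free energy (harmonic, 1 M) above the reactant at its lowest located minimum at ωB97M-V/def2-TZVP//B3LYP-D3(BJ)/def2-SVP in the gas phase. With the low modes treated the other way, the figure is a barrier of 34.7 kcal/mol in free energy (low modes after Grimme, 1 M) above the reactant at its lowest located minimum at ωB97M-V/def2-TZVP//B3LYP-D3(BJ)/def2-SVP in the gas phase.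

The geometry's own level gives the same ladder as shifts, beginning with the first rung: going from electronic energy to electronic energy with zero-point energy at B3LYP-D3(BJ)/def2-SVP in the gas phase lowers the barrier, counted from the reactant at its lowest located minimum, by 2.8 kcal/mol. At the other end of that ladder, going from electronic energy to free energy (harmonic, 1 M) at B3LYP-D3(BJ)/def2-SVP in the gas phase lowers the barrier, counted from the reactant at its lowest located minimum, by 3.7 kcal/mol.

Next, the same geometries at other levels: the barrier in electronic energy above the reactant at its lowest located minimum in the gas phase, always with the saddle point and the minima on both sides as optimised at B3LYP-D3(BJ)/def2-SVP, comes to 35.5 kcal/mol at B3LYP-D3(BJ)/def2-SVP, 36.5 kcal/mol at M06-2X/6-31G(d), 39.7 kcal/mol at PBE0-D3(BJ)/def2-TZVP, 40.4 kcal/mol at ωB97X-D/def2-TZVP and 38.0 kcal/mol at ωB97M-V/def2-TZVP. For my notes, set against B3LYP-D3(BJ)/def2-SVP, PBE0-D3(BJ)/def2-TZVP//B3LYP-D3(BJ)/def2-SVP raises the barrier, counted from the reactant at its lowest located minimum, by 4.2 kcal/mol, both in electronic energy in the gas phase. Likewise, set against B3LYP-D3(BJ)/def2-SVP, ωB97X-D/def2-TZVP//B3LYP-D3(BJ)/def2-SVP raises the barrier, counted from the reactant at its lowest located minimum, by 4.9 kcal/mol, both in electronic energy in the gas phase.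

Last, for the polar solvent, going from the gas phase to a conductor-like polarizable continuum model of acetonitrile at B3LYP-D3(BJ)/def2-SVP, in electronic energy, moves the barrier, counted from the reactant at its lowest located minimum, by 0.5 kcal/mol, which counts as about the same. With its second model, going from the gas phase to the SMD (solvation model based on density) continuum model of acetonitrile at B3LYP-D3(BJ)/def2-SVP, in electronic energy, raises the barrier, counted from the reactant at its lowest located minimum, by 1.6 kcal/mol. Turning to the other solvent, going from the gas phase to a conductor-like polarizable continuum model of toluene at B3LYP-D3(BJ)/def2-SVP, in electronic energy, moves the barrier, counted from the reactant at its lowest located minimum, by 0.4 kcal/mol, which counts as about the same. With its second model too, going from the gas phase to the SMD (solvation model based on density) continuum model of toluene at B3LYP-D3(BJ)/def2-SVP, in electronic energy, raises the barrier, counted from the reactant at its lowest located minimum, by 1.4 kcal/mol.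

Where does the step lead? The path closes with an 11.4 kcal/mol reaction energy in electronic energy between the minima at the two ends of the path at B3LYP-D3(BJ)/def2-SVP in the gas phase. It also carries an 8.9 kcal/mol reaction energy in electronic energy between the minima at the two ends of the path at ωB97M-V/def2-TZVP//B3LYP-D3(BJ)/def2-SVP in the gas phase.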